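What sits at the reacting atoms of this step, and which bonds change between them?

Start with the groups as the reaction draws them: `Cl[C:4]1=[CH:7]C[CH:2]=[CH:6]1.N#C[C:9]#[CH:3]>>N#C[C:9]1=[CH:3][C@@H:7]2C[C@H:2]1[CH:6]=[C:4]2Cl`. As drawn, from left to right, this step is a Diels-Alder reaction with an alkyne as the dienophile.

One molecule is a chlorocyclopentadiene, a ring of five carbons. Its two double bonds are C7-C4 and C6-C2, and the single bond C4-C6 joins them. The fifth ring atom is a methylene carbon, which stands between C7 and C2. Those two atoms are the ends of the diene, and each bears one hydrogen. The chlorine sits on C4, right next to the reacting end C7. C6, right next to the reacting end C2, bears a hydrogen.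

The other molecule, the dienophile, is cyanoacetylene. Its triple bond is C3-C9, with a hydrogen on C3 and the cyano group on C9.

Two bonds form, and the drawing says which end goes with which alkyne carbon. C7, beside the chlorine-bearing carbon, takes C3, the alkyne carbon with the hydrogen: C7-C3 is a new bond. C2 takes C9, the alkyne carbon with the cyano group: C2-C9 is the other new bond. C7-C4 drops to a single bond, and C6-C2 drops to a single bond. C4-C6 rises to a double bond, and C3-C9 becomes a double bond. At the saddle point the reacting atoms form a ring of six atoms.

The product is bicyclic: a new ring runs through C7, C3, C9, C2, C6 and C4, and the methylene carbon bridges C7 and C2.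

On geometries from B3LYP-D3(BJ)/def2-SVP throughout: electronic energies in the gas phase, with barriers from the separated molecules. 9.9 kcal/mol at B3LYP-D3(BJ)/def2-SVP, 16.3 kcal/mol at ωB97M-V/def2-TZVP: this step's barrier moves by +6.4 kcal/mol between the two. Of its class 78 steps are computed alike: for them that move has a median of +5.5 kcal/mol, and eight of ten lie between +3.9 kcal/mol and +7.8 kcal/mol: this step lies inside that span. A next step of this class computed alike: its barrier at B3LYP-D3(BJ)/def2-SVP plus the class's median, give or take 2.3 kcal/mol, is what to expect at ωB97M-V/def2-TZVP: it held in eight of ten or more of these steps. On this step itself 9.9 kcal/mol with the median added gives 15.4 kcal/mol, 0.9 kcal/mol from the 16.3 kcal/mol at ωB97M-V/def2-TZVP: within that allowance.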